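Let us start with what stands on the board, `C/[C:2]([C:3]#N)=[C:8](\C)[O:7]O`. C2 and C8 are joined by a double bond. C2 bears a methyl group and the cyano group, whose carbon is C3. C8 bears the other methyl group and the hydroperoxy group, bound through O7, and O7 is in turn bound to the oxygen that holds the hydrogen. The products we write are `C[C:2]#[C:8]C` and `N#[C:3][O:7]O`.

Reading across the arrow, we see which bonds are touched. C2-C3 breaks, C8-O7 breaks, and O7-C3 forms, so the cyano carbon ends up on the peroxide oxygen. What remains of the alkene is drawn with a triple bond between the two carbons that keep their methyl groups. At the saddle point the reacting atoms C2, C3, O7 and C8 form a ring of four atoms.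

The saddle point and the minima on both sides of it are optimised at B3LYP-D3(BJ)/def2-SVP, and every other level we look at is a single point on those geometries. Two questions are open. How high is the barrier for this exchange at the level of the geometries? And what do the other two levels make of this same saddle point?

Our convention for the energies is this: unless something else is named, an energy here is an electronic energy at B3LYP-D3(BJ)/def2-SVP in the gas phase, and a barrier is counted from the minimum at the reactant end of the path. For the climb to the four-membered ring we then write down a barrier of 85.5 kcal/mol in electronic energy above the minimum at the reactant end of the path at B3LYP-D3(BJ)/def2-SVP in the gas phase. For the whole step the calculation finds a 52.6 kcal/mol reaction energy in electronic energy between the minima at the two ends of the path at B3LYP-D3(BJ)/def2-SVP in the gas phase.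

Now we take the next level by name. Here we have a barrier of 91.9 kcal/mol in electronic energy above the minimum at the reactant end of the path at M06-2X/def2-TZVP//B3LYP-D3(BJ)/def2-SVP in the gas phase, and beside it a 49.5 kcal/mol reaction energy in electronic energy between the minima at the two ends of the path at M06-2X/def2-TZVP//B3LYP-D3(BJ)/def2-SVP in the gas phase. As for the shift, going from B3LYP-D3(BJ)/def2-SVP to M06-2X/def2-TZVP//B3LYP-D3(BJ)/def2-SVP, in electronic energy in the gas phase, raises the barrier, counted from the minimum at the reactant end of the path, by 6.4 kcal/mol.

That leaves the third level. On the board we write a barrier of 89.3 kcal/mol in electronic energy above the minimum at the reactant end of the path at ωB97M-V/def2-TZVP//B3LYP-D3(BJ)/def2-SVP in the gas phase, with a 50.8 kcal/mol reaction energy in electronic energy between the minima at the two ends of the path at ωB97M-V/def2-TZVP//B3LYP-D3(BJ)/def2-SVP in the gas phase. Against the level of the geometries, going from B3LYP-D3(BJ)/def2-SVP to ωB97M-V/def2-TZVP//B3LYP-D3(BJ)/def2-SVP, in electronic energy in the gas phase, raises the barrier, counted from the minimum at the reactant end of the path, by 3.8 kcal/mol.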